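In `Br[c:1]1[cH:6][cH:2]o[cH:4]1.C[C:9](C=O)=[CH2:3]>>C[C@:9]1(C=O)[C@H:2]2O[C@H:4]([C:1](Br)=[CH:6]2)[CH2:3]1`, a bromine atom stands on C1, next to the reacting atom C4, while a methyl group and a formyl group both stand on the reacting atom C9. The step drawn here, read from left to right, is a Diels-Alder reaction. The diene is the furan `Br[c:1]1[cH:6][cH:2]o[cH:4]1`, a five-membered ring of one oxygen and four carbons. Its oxygen links C2 and C4, the two ends of the diene, and each of these ends bears one hydrogen. C6, with a hydrogen, and C1, with the bromine, are the inner carbons. As drawn, the ring has the double bonds C2-C6 and C1-C4, joined by the single bond C6-C1. The dienophile is the aldehyde `[CH2:3]=[C:9](C)C=O`, whose double bond C9-C3 runs from C9, which carries no hydrogen, to the methylene end C3. The carbon-oxygen double bond of the formyl group stands unchanged on both sides of the reaction. Two bonds form: C2-C9 joins one end of the diene to the substituted alkene carbon, and C4-C3 joins the other end, the one next to the bromine-bearing C1, to the methylene carbon. C2-C6 drops to a single bond, C1-C4 drops to a single bond, C9-C3 drops to a single bond, and C6-C1 rises to a double bond. The transition state is exo, with the formyl group s-cis to the double bond C9-C3, and its reacting atoms form a ring of six atoms. The product `C[C@@:9]1(C=O)[CH2:3][C@@H:4]2O[C@H:2]1[CH:6]=[C:1]2Br` has a new six-membered carbon ring, across which the oxygen bridges C2 and C4. C9 now bears four carbon substituents: the methyl group, the formyl group, C2 and C3. Barriers from the separated molecules, in electronic energy, in the gas phase, on geometries optimised at B3LYP-D3(BJ)/def2-SVP. This step's barrier reads 14.8 kcal/mol at B3LYP-D3(BJ)/def2-SVP and 18.6 kcal/mol at B3LYP-D3(BJ)/def2-TZVP, a move by +3.8 kcal/mol. Of its class 3,831 steps are computed alike: for them that move has a median of +4.1 kcal/mol, and eight of ten lie between +3.3 kcal/mol and +5.1 kcal/mol: this step lies inside that span. Add the class's median to a barrier at B3LYP-D3(BJ)/def2-SVP: in eight of ten or more of these steps the sum lay within 1.0 kcal/mol of the barrier at B3LYP-D3(BJ)/def2-TZVP; on a next step of the class allow for as much. This step's own sum, 18.9 kcal/mol, misses its barrier at B3LYP-D3(BJ)/def2-TZVP by 0.3 kcal/mol: within the allowance.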